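Look at what sits on the reacting atoms in this reaction: `CCC(=O)c1cccc(-[n:1]2[n:5][c:4](C)[o:9][c:3]2=O)c1>>CCC(=O)c1cccc([N-:1][N+:5]#[C:4]C)c1.O=[C:3]=[O:9]`. The step drawn here, read from left to right, is a loss of carbon dioxide from a 1,3,4-oxadiazol-2(3H)-one to a nitrile imine.

Which atom carries what? N1 carries a benzene ring, and that benzene ring bears a propanoyl group meta to N1. C4 carries a methyl group, C3 carries a carbonyl oxygen, and N5 and O9 carry no substituent. Now count round the heterocycle of `CCC(=O)c1cccc(-[n:1]2[n:5][c:4](C)[o:9][c:3]2=O)c1`, and you find five atoms: N1, N5, C4, O9 and C3. No atom in this drawing bears a formal charge.

Which bonds have to go? Two of them: C4-O9 breaks and N1-C3 breaks. What do those two cuts give you? One fragment holds C3, O9 and the carbonyl oxygen. In it, C3-O9 rises to a double bond, and you have `O=[C:3]=[O:9]`, in which C3 stands between its two oxygens. The other fragment is the open chain N1, N5, C4 of `C[C:4]#[N+:5][N-:1]c1cccc(C(=O)CC)c1`. C4-N5, a double bond in the ring, is a triple bond in this chain. Where do the formal charges stand now? N5 bears the positive charge and N1 bears the negative one. You therefore have the benzene ring on the negatively charged end of the chain and the methyl group on the carbon end.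

Every barrier here is an electronic energy at B3LYP-D3(BJ)/def2-SVP; the zero of every barrier is the reactant at its lowest located minimum; the structures are the gas-phase ones throughout, and a solvent model is laid on them in single-point calculations. This step has a barrier of 49.6 kcal/mol in a conductor-like polarizable continuum model of acetonitrile and one of 49.8 kcal/mol in the SMD (solvation model based on density) continuum model of acetonitrile; the shift with the change of model is +0.2 kcal/mol. Among the steps counted for the class, 111 in all, the shifts centre on a median of +0.5 kcal/mol, with eight of ten inside +0.2 kcal/mol to +0.8 kcal/mol; this step belongs to those counted and lies at the lower edge of that span. As for a further step of this class, the class's rule gives that step's barrier in the SMD model of acetonitrile as the one in the conductor-like model of acetonitrile plus 0.5 kcal/mol; the margin that goes with the estimate is 0.3 kcal/mol (so far does the span reach from its median); the margin takes up the spread of the shift: how near a continuum model comes to a real solvent is another matter; the margin of this class is larger than half of its median shift (0.3 kcal/mol against 0.5 kcal/mol): in eight of ten counted steps the barrier shifts the same way, by +0.2 kcal/mol at one end and +0.8 kcal/mol at the other. On the present step 49.6 kcal/mol plus 0.5 kcal/mol comes out at 50.1 kcal/mol, beside 49.8 kcal/mol computed in the SMD model of acetonitrile, a distance of 0.3 kcal/mol, inside the margin; with nothing added the gap would be 0.2 kcal/mol: on this step the rule does worse than leaving the barrier as it is.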